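`C/[N+:2]([O-:1])=[CH:3]/C1CC1.C[C:6]#[C:5]C(F)F`

The structures as drawn place a methyl group on N2, a cyclopropyl group on C3, a methyl group on C6 and a difluoromethyl group on C5: `C/[N+:2]([O-:1])=[CH:3]/C1CC1.C[C:6]#[C:5]C(F)F>>C[N:2]1[O:1][C:6](C)=[C:5](C(F)F)[C@H:3]1C1CC1`. As drawn, from left to right, this step is a 1,3-dipolar cycloaddition of a nitrone to an alkyne. In the nitrone `C/[N+:2]([O-:1])=[CH:3]/C1CC1`, N2 carries the formal positive charge and O1, bonded to it, the formal negative charge; N2 and C3 share a double bond, and C3 also bears one hydrogen. In the alkyne `C[C:6]#[C:5]C(F)F`, C5 and C6 are the two ends of the carbon-carbon triple bond. Two bonds form: C3-C5 joins the nitrone carbon to the alkyne carbon bearing the difluoromethyl group, and O1-C6 joins the oxygen to the alkyne carbon bearing the methyl group. C3-N2 drops to a single bond, and C5-C6 is a double bond in the product. The product `C[N:2]1[O:1][C:6](C)=[C:5](C(F)F)[C@H:3]1C1CC1` holds a new five-membered ring of O1, N2, C3, C5 and C6 and carries no formal charges; C3, now bonded to N2, C5, a hydrogen and the cyclopropyl group, is drawn as a stereocentre. Electronic energies in the gas phase, barriers from the complex of the two partners; both levels on geometries from B3LYP-D3(BJ)/def2-SVP. This step's barrier reads 18.6 kcal/mol at B3LYP/def2-SVP and 16.7 kcal/mol at B3LYP-D3(BJ)/def2-SVP, a move by -1.9 kcal/mol. The moves of 55 steps computed alike in its class have the median -1.9 kcal/mol; the middle eight tenths reach from -3.0 kcal/mol to -0.6 kcal/mol: this step lies inside that span. What carries over to a next step computed alike is the barrier at B3LYP/def2-SVP plus the class's median, with an allowance of 1.3 kcal/mol, as an estimate of the barrier at B3LYP-D3(BJ)/def2-SVP: eight of ten or more of the steps counted came within the allowance. Before anything is added, this step's two barriers stand 1.9 kcal/mol apart; the class's median added gives a sum of 16.7 kcal/mol, 0.0 kcal/mol away: within the allowance. The 55 steps counted include this step.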